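Which atoms make up the ring in which the bonds change? Read off `Fc1ccc([N:3]=[N+:6]=[N-:2])cc1.C[C:5]#[C:9]Br>>C[c:5]1[n:2][n:6][n:3](-c2ccc(F)cc2)[c:9]1Br`, they are N3, N6, N2, C5 and C9, a ring of five reacting atoms at the saddle point. The step drawn here, read from left to right, is a 1,3-dipolar cycloaddition of an azide to an alkyne.

What can the drawing itself tell us? In the azide `Fc1ccc([N:3]=[N+:6]=[N-:2])cc1`, N3 carries the fluorophenyl group and N2 is the terminal nitrogen. In the alkyne `C[C:5]#[C:9]Br`, C5 carries the methyl group and C9 the bromine. The product `C[c:5]1[n:2][n:6][n:3](-c2ccc(F)cc2)[c:9]1Br` pairs these ends up: N3-C9 is a new bond, N2-C5 is a new bond, and the methyl group and the bromine end up on neighbouring ring carbons.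

That much the drawing settles. What remains open? How high is the barrier of this step, what energy separates its two sides, and how far does each number depend on the level?

First, the geometries must be named. The saddle point and the minima on both sides were optimised at B3LYP-D3(BJ)/def2-SVP, and every other level below is a single point on those geometries. Barriers are counted from the separated molecules; unless something else is named they are given in electronic energy, in the gas phase, at B3LYP-D3(BJ)/def2-SVP.

What does the geometry's own level say of the barrier? The calculation gives a barrier of 15.3 kcal/mol in electronic energy above the separated molecules at B3LYP-D3(BJ)/def2-SVP in the gas phase. And what separates the two sides of the step? Here the answer is a -71.1 kcal/mol reaction energy in electronic energy between the separate, relaxed molecules of the two sides at B3LYP-D3(BJ)/def2-SVP in the gas phase.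

One level gives one number. What do other levels give for the same structures?

The first single point on those geometries changes the basis set. What barrier comes out there? On those geometries the answer is a barrier of 13.7 kcal/mol in electronic energy above the separated molecules at B3LYP-D3(BJ)/6-31G(d)//B3LYP-D3(BJ)/def2-SVP in the gas phase. And between the two sides? That comes to a -73.8 kcal/mol reaction energy in electronic energy between the separate, relaxed molecules of the two sides at B3LYP-D3(BJ)/6-31G(d)//B3LYP-D3(BJ)/def2-SVP in the gas phase. What is the shift in the barrier? Set against B3LYP-D3(BJ)/def2-SVP, B3LYP-D3(BJ)/6-31G(d)//B3LYP-D3(BJ)/def2-SVP lowers the barrier, counted from the separated molecules, by 1.5 kcal/mol, both in electronic energy in the gas phase.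

The same questions go to another basis set. What is the barrier now? On the same geometries the calculation brings a barrier of 18.4 kcal/mol in electronic energy above the separated molecules at B3LYP-D3(BJ)/def2-TZVP//B3LYP-D3(BJ)/def2-SVP in the gas phase. For the two sides, the figure is a -64.6 kcal/mol reaction energy in electronic energy between the separate, relaxed molecules of the two sides at B3LYP-D3(BJ)/def2-TZVP//B3LYP-D3(BJ)/def2-SVP in the gas phase. And the shift? Set against B3LYP-D3(BJ)/def2-SVP, B3LYP-D3(BJ)/def2-TZVP//B3LYP-D3(BJ)/def2-SVP raises the barrier, counted from the separated molecules, by 3.1 kcal/mol, both in electronic energy in the gas phase.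

The last check changes the method and keeps the basis set of the geometry. Which barrier belongs to it? On those geometries it comes to a barrier of 20.5 kcal/mol in electronic energy above the separated molecules at ωB97X-D/def2-SVP//B3LYP-D3(BJ)/def2-SVP in the gas phase. Across the step stands a -76.9 kcal/mol reaction energy in electronic energy between the separate, relaxed molecules of the two sides at ωB97X-D/def2-SVP//B3LYP-D3(BJ)/def2-SVP in the gas phase. One number is still wanted, the shift. Set against B3LYP-D3(BJ)/def2-SVP, ωB97X-D/def2-SVP//B3LYP-D3(BJ)/def2-SVP raises the barrier, counted from the separated molecules, by 5.2 kcal/mol, both in electronic energy in the gas phase.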